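Bonds to make and break, read from `[CH2:1]=[CH:7][CH:3]=[CH2:8].CC[C:4](C)=[S:9]>>CC[C@:4]1(C)[CH2:1][CH:7]=[CH:3][CH2:8][S:9]1`: C1-C4 and C8-S9 form, C1-C7, C3-C8 and C4-S9 drop to single bonds, and C7-C3 rises to a double bond. As drawn, from left to right, this step is a hetero-Diels-Alder reaction of a diene with a thiocarbonyl compound. The diene `[CH2:1]=[CH:7][CH:3]=[CH2:8]` is an open chain of four carbons with no substituents: C1 and C8 are its two methylene ends, and C7 and C3 each carry one hydrogen. The thiocarbonyl compound `CC[C:4](C)=[S:9]` has C4 as its carbon, with a methyl group and an ethyl group on it, and S9 carries nothing besides C4. The product `CC[C@:4]1(C)[CH2:1][CH:7]=[CH:3][CH2:8][S:9]1` is a six-membered ring of five carbons and one sulfur. In it, C4 bears the methyl group, the ethyl group, C1 and S9 and is a stereocentre as drawn, while S9 bears C4 and C8. In this class two molecules meet at the saddle point; its barriers here are measured from the separated molecules, at B3LYP-D3(BJ)/def2-SVP, on that level's own geometries and harmonic frequencies, each gas ideal at 1 atm, 298.15 K. The Gibbs free energy of activation is the electronic barrier plus the changes in zero-point energy and thermal enthalpy, plus the entropy term, which is minus the temperature times the change in entropy. The electronic barrier of this step, 7.7 kcal/mol, becomes 22.3 kcal/mol in free energy: the correction amounts to +14.6 kcal/mol. The entropy term alone comes to +13.6 kcal/mol: at the saddle point two molecules move as one unit, and free motion has turned into vibration. The median of the corrections over 148 counted steps of this class is +14.7 kcal/mol; between +13.8 kcal/mol and +15.8 kcal/mol lie four of five; the step told here lies inside that range. For a further step of the class: its electronic barrier plus 14.7 kcal/mol, margin 1.1 kcal/mol: enough in at least four of five counted steps. Tried on this step: 7.7 kcal/mol and 14.7 kcal/mol add up to 22.4 kcal/mol; the calculation gives 22.3 kcal/mol: 0.1 kcal/mol off, inside the margin.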